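Question: for the step `C=C/[CH:7]=[C:4](CC(=O)OC)\[CH:5]=[CH:8]/[CH3:2]>>C=C[CH2:7]/[C:4](CC(=O)OC)=[CH:5]\[CH:8]=[CH2:2]`, how high is the barrier at each of the available levels of theory, and how far does each of those barriers stand from the one at the level of the geometry?

The H2-C7 bond forms and the H2-C2 bond breaks. In the reactant, H2 belongs to the methyl carbon C2. Reading along the chain, C2 is bonded to C8, C8 is double-bonded to C5, C5 is bonded to C4, and C4 is double-bonded to C7. The hydrogen therefore passes from one end of this run of five carbons to the other. C4 also carries a methylene group that links it to the methyl ester, and C7 carries a vinyl group. Neither substituent changes in the drawing. Within the run, C2-C8 rises to a double bond and C5-C4 rises to a double bond, while C8-C5 drops to a single bond and C4-C7 drops to a single bond. In the product, C2 is a methylene end, and C7 is a methylene carbon between C4 and the vinyl group.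

As drawn, from left to right, this step is a [1,5]-sigmatropic hydrogen shift.

The saddle point and the minima on both sides were optimised at B3LYP-D3(BJ)/def2-SVP in the gas phase, and each other level is a single point on those geometries. Two questions are open. How high does the saddle point stand above the reactant at each level? And what energy separates the reactant from the product at each level?

Unless something else is named, barriers are counted from the reactant at its lowest located minimum and given in electronic energy, in the gas phase, at B3LYP-D3(BJ)/def2-SVP. For the optimised structures themselves, the calculation finds a 37.5 kcal/mol barrier in electronic energy above the reactant at its lowest located minimum at B3LYP-D3(BJ)/def2-SVP in the gas phase. The next single point yields a 40.1 kcal/mol barrier in electronic energy above the reactant at its lowest located minimum at B3LYP/def2-SVP//B3LYP-D3(BJ)/def2-SVP in the gas phase. A change of basis set brings a 39.2 kcal/mol barrier in electronic energy above the reactant at its lowest located minimum at B3LYP-D3(BJ)/6-31G(d)//B3LYP-D3(BJ)/def2-SVP in the gas phase. A different functional with a different basis set brings a 41.1 kcal/mol barrier in electronic energy above the reactant at its lowest located minimum at ωB97X-D/def2-TZVP//B3LYP-D3(BJ)/def2-SVP in the gas phase.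

Now the two minima alone. The optimised pair of structures carries a reaction energy that comes to 3.6 kcal/mol in electronic energy between the reactant and the product, each at its lowest located minimum at B3LYP-D3(BJ)/def2-SVP in the gas phase. The single points on the same pair yield a reaction energy that comes to 3.1 kcal/mol in electronic energy between the reactant and the product, each at its lowest located minimum at B3LYP/def2-SVP//B3LYP-D3(BJ)/def2-SVP in the gas phase and a reaction energy that comes to 4.2 kcal/mol in electronic energy between the reactant and the product, each at its lowest located minimum at B3LYP-D3(BJ)/6-31G(d)//B3LYP-D3(BJ)/def2-SVP in the gas phase. The remaining single point yields a reaction energy that comes to 3.2 kcal/mol in electronic energy between the reactant and the product, each at its lowest located minimum at ωB97X-D/def2-TZVP//B3LYP-D3(BJ)/def2-SVP in the gas phase.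

The shifts of the barrier come next, in the same order of levels. Set against B3LYP-D3(BJ)/def2-SVP, B3LYP/def2-SVP//B3LYP-D3(BJ)/def2-SVP raises the barrier, counted from the reactant at its lowest located minimum, by 2.6 kcal/mol; both barriers are in electronic energy in the gas phase. With the change of basis set, set against B3LYP-D3(BJ)/def2-SVP, B3LYP-D3(BJ)/6-31G(d)//B3LYP-D3(BJ)/def2-SVP raises the barrier, counted from the reactant at its lowest located minimum, by 1.7 kcal/mol; both barriers are in electronic energy in the gas phase. Finally, set against B3LYP-D3(BJ)/def2-SVP, ωB97X-D/def2-TZVP//B3LYP-D3(BJ)/def2-SVP raises the barrier, counted from the reactant at its lowest located minimum, by 3.6 kcal/mol; both barriers are in electronic energy in the gas phase.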